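`C[C:10](C)(C)[CH:7]([OH:3])[NH:2][C:5](N)=[O:9]`

Which groups sit at the reacting atoms? A tert-butyl group and a hydroxyl group share C7, which also carries one hydrogen and the nitrogen N2; on the far side of N2 stands the carbonyl carbon C5, with its oxygen O9 and an amino group: `C[C:10](C)(C)[CH:7]([OH:3])[NH:2][C:5](N)=[O:9]>>C[C:10](C)(C)[C:5](N)([OH:9])[NH:2][CH:7]=[O:3]`

The steps of one class all share one pattern of changing bonds between the same elements; in this step a carbon-carbon bond forms, a hydrogen-oxygen bond forms, a carbon-carbon bond breaks, a hydrogen-oxygen bond breaks, a carbon-oxygen single bond becomes a double bond and a carbon-oxygen double bond becomes a single bond; the members are steps that start from one molecule, taken from two public data sets and computed anew. For the class it counts which bonds change and which of them share an atom, nothing else in the molecule; no member has more than 10 non-hydrogen atoms.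

What is the reactant as a whole? It is a urea with one substituted nitrogen, N2, and C7 is the carbon of that substituent. C10 is the central carbon of the tert-butyl group, with three methyl groups on it, and H3 is the hydroxyl hydrogen on O3.

Which bonds change at the carbon skeleton? C10-C7 breaks and C10-C5 forms in the same step.

Which bonds change at the oxygens? O3-H3 breaks and O9-H3 forms. C7-O3 rises to a double bond, and C5-O9 drops to a single bond.

What shape does the saddle point take? There, six of the seven named atoms form a ring, and the other labelled atom lies outside it.

What is new in the product? The former carbonyl carbon C5 now bears the tert-butyl group and a hydroxyl group through O9, beside the amino group and N2. C7 is now a formyl carbon on N2, holding its one hydrogen and a double bond to O3.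

Geometries from B3LYP-D3(BJ)/def2-SVP; on them electronic energies in the gas phase, barriers from the minimum at the reactant end of the path.

This step's barrier reads 85.7 kcal/mol at B3LYP/def2-SVP and 83.1 kcal/mol at B3LYP-D3(BJ)/def2-SVP, a move by -2.6 kcal/mol. Of its class 178 steps are computed alike: for them that move has a median of -0.9 kcal/mol, and eight of ten lie between -1.9 kcal/mol and 0.0 kcal/mol: this step lies under the lower end of that span. The class moves by -0.9 kcal/mol in the median, by less than its allowance; on a single step the median may help or not; what carries over to a next step computed alike is the barrier at B3LYP/def2-SVP plus the class's median, with an allowance of 1.0 kcal/mol, as an estimate of the barrier at B3LYP-D3(BJ)/def2-SVP: the sum lay that near in eight of ten or more of the steps counted. With nothing added this step's barriers at B3LYP/def2-SVP and at B3LYP-D3(BJ)/def2-SVP lie 2.6 kcal/mol apart; the sum with the median, 84.8 kcal/mol, is 1.7 kcal/mol off, outside the allowance. This step is itself among the 178 steps counted.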